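`O=[N+]([O-])c1cccc(-[n:8]2[c:9](=O)[o:5][c:2](-c3ccccc3)[n:3]2)c1`

Which bonds have to break here? You are looking at C2-O5 and N8-C9 in the reaction as drawn: `O=[N+]([O-])c1cccc(-[n:8]2[c:9](=O)[o:5][c:2](-c3ccccc3)[n:3]2)c1>>O=[C:9]=[O:5].O=[N+]([O-])c1cccc([N-:8][N+:3]#[C:2]c2ccccc2)c1`. The step drawn here, read from left to right, is a loss of carbon dioxide from a 1,3,4-oxadiazol-2(3H)-one to a nitrile imine.

Start with the reactant, `O=[c:9]1[o:5][c:2](-c2ccccc2)[n:3][n:8]1-c1cccc([N+](=O)[O-])c1`. What is the ring? Count it round and you meet five atoms: N8, C9, O5, C2 and N3. C9 is the carbonyl carbon: it carries an oxygen outside the ring, drawn with a double bond, and it stands between N8 and O5. O5 is the ring oxygen, and it links C9 to C2. What does C2 carry? A phenyl group, and it is drawn with a double bond to N3. N3 is bonded to N8 and bears no substituent. N8 completes the ring and bears an aryl ring with a nitro group in the meta position.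

Now the changes. C2-O5 breaks and N8-C9 breaks, so the ring is opened at two places and a fragment of C9, O5 and the carbonyl oxygen comes away. Do you need a new bond between atoms that were apart? No, you do not. C9-O5 rises to a double bond. That fragment leaves as carbon dioxide, `O=C=O`. The other product is `O=[N+]([O-])c1cccc([N-:8][N+:3]#[C:2]c2ccccc2)c1`: C2-N3 is now drawn as a triple bond, with the phenyl group still on C2 and a formal positive charge on N3. N8, still joined to N3, has a formal negative charge and keeps its aryl ring.

Geometries from B3LYP-D3(BJ)/def2-SVP; on them electronic energies in the gas phase, barriers from the reactant at its lowest located minimum. This step's barrier reads 58.0 kcal/mol at M06-2X/def2-TZVP and 58.7 kcal/mol at ωB97M-V/def2-TZVP, a move by +0.7 kcal/mol. Over 35 steps of the class, computed alike, that change has a median of +0.7 kcal/mol; its middle eight tenths run from +0.5 kcal/mol to +1.4 kcal/mol: this step lies inside that span. In eight of ten or more of these steps the class's median, added to the barrier at M06-2X/def2-TZVP, gave the barrier at ωB97M-V/def2-TZVP to within 0.7 kcal/mol: on a next step of the class computed alike allow for that much. Held against this step: the sum, 58.7 kcal/mol, lies 0.0 kcal/mol from the barrier at ωB97M-V/def2-TZVP, 58.7 kcal/mol: inside the allowance.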